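Start with what sits on the reacting carbons. The diene `[CH2:1]=[CH:8][C:6](=[CH2:4])Br` carries a bromine on C6, one of its two inner carbons, while its ends C1 and C4 are plain methylene groups. The partner `O=C1C=CC(=O)[C:5](Cl)=[CH:9]1` is a six-membered ring with two carbonyl groups. Its reacting double bond C9-C5 has a carbonyl carbon on each side, and C5 also bears the chlorine. In the step, C1-C9 forms and C4-C5 forms. C1-C8 and C6-C4 each drop to a single bond, C9-C5 drops to a single bond as well, and C8-C6 rises to a double bond. The reacting atoms make a ring of six at the transition state, in the exo arrangement, and the product is `O=C1C=CC(=O)[C@@]2(Cl)CC(Br)=CC[C@@H]12`.

The forecaster reasoned that the two carbonyl groups next to the reacting double bond should make the climb easier. It thought that the bromine on the diene would push the barrier up slightly, and it expected the exo approach and the chlorine on C5 to add to that. For the reaction energy, the forecaster argued that trading two pi bonds for two sigma bonds should release plenty of energy. It expected the loss of conjugation in the ring and the fully substituted C5 to take some of that back.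

Now the energies, with the convention stated once: what follows is electronic energy at ωB97M-V/def2-TZVP on geometries from B3LYP-D3(BJ)/def2-SVP in the gas phase wherever nothing else is named, with each barrier counted from the separated molecules. For this saddle point the calculation finds an 18.1 kcal/mol barrier in electronic energy above the separated molecules at ωB97M-V/def2-TZVP//B3LYP-D3(BJ)/def2-SVP in the gas phase. On the height of the climb, the blind forecast of 18.5 kcal/mol for the barrier in electronic energy above the separated molecules at ωB97M-V/def2-TZVP//B3LYP-D3(BJ)/def2-SVP in the gas phase was 0.4 kcal/mol too high, which counts as a hit. Across the whole step comes a reaction energy of -46.2 kcal/mol in electronic energy between the separate, relaxed molecules of the two sides at ωB97M-V/def2-TZVP//B3LYP-D3(BJ)/def2-SVP in the gas phase. The blind forecast of -32.0 kcal/mol for the reaction energy in electronic energy between the separate, relaxed molecules of the two sides at ωB97M-V/def2-TZVP//B3LYP-D3(BJ)/def2-SVP in the gas phase was 14.2 kcal/mol too high.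

The same saddle point can be quoted in other kinds of energy. With vibrations counted at their resting level, going from electronic energy to electronic energy with zero-point energy at B3LYP-D3(BJ)/def2-SVP in the gas phase raises the barrier, counted from the separated molecules, by 1.3 kcal/mol. Next, going from electronic energy to enthalpy at B3LYP-D3(BJ)/def2-SVP in the gas phase moves the barrier, counted from the separated molecules, by 0.8 kcal/mol, which counts as about the same. The free energy of activation is the free energy of the transition state minus that of the starting molecules, and it is the quantity that enters a rate. Here going from electronic energy to free energy (harmonic, 1 atm) at B3LYP-D3(BJ)/def2-SVP in the gas phase raises the barrier, counted from the separated molecules, by 15.1 kcal/mol. Changing the standard state, the computed value is a 31.3 kcal/mol barrier in free energy (harmonic, 1 M) above the separated molecules at ωB97M-V/def2-TZVP//B3LYP-D3(BJ)/def2-SVP in the gas phase. With the soft vibrations treated differently, the result is a 33.9 kcal/mol barrier in free energy (low modes after Grimme, 1 atm) above the separated molecules at ωB97M-V/def2-TZVP//B3LYP-D3(BJ)/def2-SVP in the gas phase.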